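`CC(C)[C@H:3]1[CH:7]=[CH:8][S:9]1>>CC(C)/[CH:3]=[CH:7]/[CH:8]=[S:9]`

`Fc1ccc([C@H:3]2[CH:7]=[CH:8][S:9]2)cc1>>Fc1ccc(/[CH:3]=[CH:7]/[CH:8]=[S:9])cc1`

One class holds both reactions shown: taken from left to right as drawn, either one is a four-electron ring opening of a 2H-thiete.

The single change between the two structures is the group on C3: isopropyl in the isopropyl member, 4-fluorophenyl in the 4-fluorophenyl member. On the left-hand side of each reaction stands a four-membered ring of C3, C7, C8 and S9, with one sulfur and three carbons; C7 and C8 share the ring's double bond, and S9 is bonded to both C3 and C8. On the right-hand side stands an open chain with C3, C7, C8 and S9 in a row, S9 at its end. The bond changes are the same in both members. S9-C3 breaks, and the ring is gone. C7-C3 rises to a double bond, S9-C8 rises to a double bond, and C8-C7 drops to a single bond. The changed group sits directly on C3, an atom whose bonds change, on both sides. On the left C3 is a ring carbon holding the group, one hydrogen, C7 and S9; on the right it holds the group, one hydrogen and C7. The isopropyl member attaches its group through the carbon bearing two methyl groups, the 4-fluorophenyl member through the ring carbon opposite the fluorine.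

One definition serves both members: right-hand side less left-hand side, taken between the reactant and the product, each at its lowest located minimum; the four reaction energies are computed at B3LYP-D3(BJ)/def2-SVP for the gas phase; the four numbers rest on the structures optimised at B3LYP-D3(BJ)/def2-SVP, on which the harmonic frequencies are computed at the same level; lower means further towards the negative; at 1.0 kcal/mol or less apart, two reaction energies are too close to call; free energy is meant at 298.15 K, with each molecule as an ideal gas at 1 atm.

The isopropyl member's reaction energy in electronic energy amounts to -9.5 kcal/mol, the 4-fluorophenyl member's to -14.7 kcal/mol: the 4-fluorophenyl member is lower in reaction energy by 5.2 kcal/mol.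

In free energy, -10.9 kcal/mol is computed as the reaction energy of the isopropyl member, -15.1 kcal/mol as that of the 4-fluorophenyl member; the two differ by 4.2 kcal/mol, with the 4-fluorophenyl member the lower.

Subtracting the isopropyl member's reaction energy from the 4-fluorophenyl member's gives the energy of a formal exchange: the 4-fluorophenyl member's reaction forwards, the isopropyl member's backwards.

The step from electronic energy to free energy changes the reaction energy of the isopropyl member by -1.4 kcal/mol and that of the 4-fluorophenyl member by -0.4 kcal/mol; that takes the difference from -5.2 kcal/mol to -4.2 kcal/mol: a change of 1.0 kcal/mol.

Within the class (87 counted pairs from 82 reactions), a reaction energy shifts by 0.7 kcal/mol in the median, a difference by 0.3 kcal/mol (sizes only); eight in ten differences change by 0.7 kcal/mol at most; 64 pairs can be ranked in electronic energy, and in free energy the ranking is unchanged in 63, reversed in none and lost, as too close, in 1; this pair is one of the pairs counted for the class.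

In the case of one more pair from this class, take the difference in free energy to be its value in electronic energy: within 0.7 kcal/mol of that value eight times out of ten; in 63 of the 64 ranked pairs the lower member stays the same; for a single reaction energy the median shift is 0.7 kcal/mol: at least twice a difference's 0.3 kcal/mol; whether the harmonic treatment is right in itself, these counts do not say.

Carried over unchanged, this pair's difference would be off by 1.0 kcal/mol, outside the 0.7 kcal/mol allowed; in electronic energy as in free energy, the lower reaction energy belongs to the 4-fluorophenyl member.

How often such an estimate holds was counted on some computed cases of the class; for further cases it may hold less often.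

The electronic reaction energies are better taken from ωB97M-V/def2-TZVP, which on the same geometries gives -4.4 kcal/mol for the isopropyl member and -7.1 kcal/mol for the 4-fluorophenyl member.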